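Let us begin with what the forecaster has in front of it: the structures, the bonds that change, the level and the medium, and no number of any kind. We put the reaction on the board: `c1c2C(=O)NC(N(CC)c2cc(-n2c([nH]c3[n:6]cccc23)=O)c1)(C)C.C=C[CH2:3][Br:2]>>c12c(n(-c3cc4N(CC)C(C)(C)NC(c4cc3)=O)c(=O)[nH]2)ccc[n+:6]1[CH2:3]C=C.[Br-:2]`. What happens here is a halide displacement at carbon by a pyridine-type ring nitrogen. In the substrate N6 is a ring nitrogen of a six-membered ring, fused to a five-membered cyclic urea. In the allyl bromide, Br2 is on C3, next to the vinyl group. The N6-C3 bond forms and the C3-Br2 bond breaks, and two neutral molecules give a cation and a bromide anion.

The forecaster reasoned that N6 would attack C3 with its lone pair while bromide left from the opposite side. It expected the growing separation of charge to add to the cost, with only the two molecules themselves to stabilise it. It also expected several features to ease the barrier: the vinyl group should stabilise the transition state, bromide should leave readily, and the urea nitrogen next to N6 should make N6 a better nucleophile. The forecaster thought the large substrate could absorb positive charge. It reasoned that attractions between the partners would offset part of the cost. The forecaster pictured a transition state with the carbon-bromine bond stretched by ionisation and the forming nitrogen-carbon bond clearly developed. It guessed one figure for the barrier and one for each of the two bonds.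

Now we turn to the calculation. The source of the structures and energies is a neural network potential named OrbMol v2. Barriers start from the isolated molecules, in gas-phase electronic energy, save where noted. How high is the climb? We find a barrier of 29.8 kcal/mol. The blind guess of 16.0 kcal/mol for the barrier came out 13.8 kcal/mol too low. The path started from a single initial conformer.

Next come the two bonds, and for these, GFN2-xTB yielded the Wiberg bond orders and the charges. Take the new bond. The product has an N6-C3 length of 1.47 Å at the end of the path, and the optimised saddle point shows N6-C3 of length 1.92 Å at the saddle. The guess of 2.08 Å for N6-C3 turned out 0.16 Å too long. Beside that stands an N6-C3 bond order of 0.38.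

Now the bond to bromine, where the calculation gives a C3-Br2 bond order of 0.44. The reactant shows a C3-Br2 separation of 1.96 Å at the path's reactant end, and the saddle point shows C3-Br2 of length 2.56 Å in the transition state. The guess of 2.47 Å for C3-Br2 lay 0.09 Å too short. The potential imitates ωB97M-V with def2-TZVPD.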